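Start with the groups on the left-hand structure, `CS[C:5](=[S:4])[O:1][c:2]1ccccc1-c1ccccc1Cl`. C2 is a carbon of a benzene ring, and one of its two ring neighbours carries another benzene ring through a carbon-carbon bond; the other ring neighbour carries hydrogen. That attached ring has a chlorine on the carbon next to the link between the rings. O1 joins C2 to C5. C5 also holds S4 through a double bond and carries a methylsulfanyl group, whose sulfur has no label in the drawing. The right-hand structure is `CS[C:5]([S:4][c:2]1ccccc1-c1ccccc1Cl)=[O:1]`. In this molecule the chlorinated biaryl unit is bonded to S4, and C5 is a carbonyl carbon with O1 as its oxygen, standing between S4 and the sulfur of the methylsulfanyl group. The step drawn here, read from left to right, is a 1,3 shift of an aryl group from oxygen to sulfur in O-aryl thiono compounds.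

The two molecules are isomers, with the same atoms on both sides. On the product side, C2-S4 forms, a new bond between the ring carbon and sulfur. C2-O1 breaks, so the ring carbon has lost its oxygen. Within the group around C5, O1-C5 rises to a double bond and C5-S4 drops to a single bond. On the left, S4 is bonded to C5 alone and O1 has two partners, C2 and C5. On the right, O1 is bonded to C5 alone and S4 has two partners, C2 and C5.

Electronic energies in the gas phase are used throughout; a reaction energy is the difference between the reactant and the product, each at its lowest located minimum; the geometries come from B3LYP-D3(BJ)/def2-SVP and stay the same at both levels. For this step the calculation gives a reaction energy of -11.3 kcal/mol at B3LYP-D3(BJ)/def2-SVP and of -13.7 kcal/mol at ωB97M-V/def2-TZVP: the reaction energy shifts by -2.4 kcal/mol. For this class (253 counted steps), the shift has a median of -1.4 kcal/mol, eight of ten from -1.9 kcal/mol to -1.0 kcal/mol; this step, one of those counted, lies under that span. For a further step in this class, the estimate of the reaction energy at ωB97M-V/def2-TZVP is the value at B3LYP-D3(BJ)/def2-SVP less 1.4 kcal/mol; 0.5 kcal/mol is the margin, as far as that span reaches from the median; it is the shift's spread that the margin measures: how near either level comes to the true value is another matter. Worked on this step, -11.3 kcal/mol less 1.4 kcal/mol makes -12.7 kcal/mol; the value computed at ωB97M-V/def2-TZVP is -13.7 kcal/mol; the difference, 1.0 kcal/mol, is outside the margin; without the median shift the two values lie 2.4 kcal/mol apart.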